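`N#CC[SiH2:2][CH2:8][C:9]#[N:5]`

Let us begin with what is drawn on the board. Si2 carries two hydrogens, a cyanomethyl group and the methylene carbon C8. C8 is bonded to the nitrile carbon C9, and C9 is triply bonded to N5. The reaction as drawn is `N#CC[SiH2:2][CH2:8][C:9]#[N:5]>>N#CC[SiH2:2][N:5]=[C:9]=[CH2:8]`.

The step drawn here, read from left to right, is a 1,3 shift of silicon from carbon to nitrogen in alpha-silyl nitriles.

Reading the two sides, a new Si2-N5 bond forms and Si2-C8 breaks. C8-C9 rises to a double bond, and C9-N5 is drawn triple on the left and double on the right.

How high should that climb be? The forecaster pictured silicon bridging the carbon it leaves and the nitrogen it reaches. Silicon should tolerate such a partly pentacoordinate bridge. Bending the linear nitrile unit should cost energy, and the migrating group would have to travel a considerable distance with no base or catalyst to help.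

For the reaction energy, two opposing effects were expected. The forecaster reasoned that silicon would bond more strongly to nitrogen than to carbon. It also expected the silyl group on nitrogen to stabilise the product. Against that, turning a nitrile into two adjacent double bonds should cost energy. The forecaster judged that the silicon-nitrogen gain would fall just short of cancelling that cost. The forecaster concluded that the product would lie above the reactant.

Now we need a convention for the board: unless something else is named, an energy here is an electronic energy at ωB97M-V/def2-TZVP on geometries from B3LYP-D3(BJ)/def2-SVP in the gas phase and a barrier is counted from the reactant at its lowest located minimum. For this saddle point the calculation gives a 52.9 kcal/mol barrier above the reactant at its lowest located minimum, in electronic energy at ωB97M-V/def2-TZVP//B3LYP-D3(BJ)/def2-SVP in the gas phase. The blind forecast of 40.0 kcal/mol for the barrier in electronic energy above the reactant at its lowest located minimum at ωB97M-V/def2-TZVP//B3LYP-D3(BJ)/def2-SVP in the gas phase lies 12.9 kcal/mol under the calculated value.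

Now we hold the geometries fixed and vary the method: one set of structures, the saddle point and the minima on both sides as optimised at B3LYP-D3(BJ)/def2-SVP, gives a barrier in electronic energy above the reactant at its lowest located minimum in the gas phase of 55.9 kcal/mol at B3LYP-D3(BJ)/def2-SVP, 53.1 kcal/mol at B3LYP-D3(BJ)/def2-TZVP, 53.9 kcal/mol at M06-2X/6-31G(d) and 52.9 kcal/mol at ωB97M-V/def2-TZVP. Spelled out as shifts, in electronic energy in the gas phase, the change from B3LYP-D3(BJ)/def2-SVP to B3LYP-D3(BJ)/def2-TZVP//B3LYP-D3(BJ)/def2-SVP lowers the barrier, counted from the reactant at its lowest located minimum, by 2.8 kcal/mol. Likewise, in electronic energy in the gas phase, the change from B3LYP-D3(BJ)/def2-SVP to M06-2X/6-31G(d)//B3LYP-D3(BJ)/def2-SVP lowers the barrier, counted from the reactant at its lowest located minimum, by 2.0 kcal/mol.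

Last come the continuum models of two solvents. At B3LYP-D3(BJ)/def2-SVP, in electronic energy, a conductor-like polarizable continuum model of acetonitrile in place of the gas phase raises the barrier, counted from the reactant at its lowest located minimum, by 1.8 kcal/mol. At B3LYP-D3(BJ)/def2-SVP, in electronic energy, the SMD (solvation model based on density) continuum model of acetonitrile in place of the gas phase raises the barrier, counted from the reactant at its lowest located minimum, by 2.1 kcal/mol. We repeat the comparison with the second solvent. At B3LYP-D3(BJ)/def2-SVP, in electronic energy, a conductor-like polarizable continuum model of toluene in place of the gas phase raises the barrier, counted from the reactant at its lowest located minimum, by 1.1 kcal/mol. At B3LYP-D3(BJ)/def2-SVP, in electronic energy, the SMD (solvation model based on density) continuum model of toluene in place of the gas phase raises the barrier, counted from the reactant at its lowest located minimum, by 1.1 kcal/mol.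

That leaves where the step leads. The step has a reaction energy of 6.6 kcal/mol between the minima at the two ends of the path, in electronic energy at B3LYP-D3(BJ)/def2-SVP in the gas phase. It has a reaction energy of 7.9 kcal/mol between the minima at the two ends of the path, in electronic energy at ωB97M-V/def2-TZVP//B3LYP-D3(BJ)/def2-SVP in the gas phase. It also has a reaction energy of 10.1 kcal/mol between the reactant and the product, each at its lowest located minimum, in electronic energy at ωB97M-V/def2-TZVP//B3LYP-D3(BJ)/def2-SVP in the gas phase. The blind forecast of 4.0 kcal/mol for the reaction energy in electronic energy between the reactant and the product, each at its lowest located minimum at ωB97M-V/def2-TZVP//B3LYP-D3(BJ)/def2-SVP in the gas phase lies 6.1 kcal/mol under the calculated value.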